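In `FC(F)(F)[C:8]#[CH:1]` a trifluoromethyl group sits on C8, one end of the triple bond, and C1 at the other end bears one hydrogen. In `CCC(=O)[N-:2][N+:7](C)=[CH2:4]` N2 carries the negative formal charge and a carbonyl carbon with an ethyl chain, N7 carries the positive formal charge and a methyl group, and C4 is a methylene end. Joining the two molecules gives `CCC(=O)[N:2]1[N:7](C)[CH2:4][CH:1]=[C:8]1C(F)(F)F`. Two bonds form, C4-C1 and N2-C8, while C4-N7 drops to a single bond and C1-C8 drops to a double bond.

As drawn, from left to right, this step is a 1,3-dipolar cycloaddition of an azomethine imine to an alkyne.

The saddle point and the minima on both sides were optimised at B3LYP-D3(BJ)/def2-SVP, and every other level here is a single point on those geometries. How high is the barrier at the geometry's own level? Energies are given in electronic energy at B3LYP-D3(BJ)/def2-SVP in the gas phase and a barrier is counted from the separated molecules, unless something else is named. The calculation finds a barrier that comes to 4.0 kcal/mol above the separated molecules, in electronic energy at B3LYP-D3(BJ)/def2-SVP in the gas phase.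

What do the other levels give for this saddle point? A change of basis set comes first, with a barrier that comes to 3.5 kcal/mol above the separated molecules, in electronic energy at B3LYP-D3(BJ)/6-31G(d)//B3LYP-D3(BJ)/def2-SVP in the gas phase. Another functional on that basis set brings a barrier that comes to 6.6 kcal/mol above the separated molecules, in electronic energy at M06-2X/6-31G(d)//B3LYP-D3(BJ)/def2-SVP in the gas phase. Three single points remain, all with one functional and each with its own basis set. On the basis set of the geometry's own level, this saddle point has a barrier that comes to 7.0 kcal/mol above the separated molecules, in electronic energy at ωB97X-D/def2-SVP//B3LYP-D3(BJ)/def2-SVP in the gas phase. The next basis set brings a barrier that comes to 9.4 kcal/mol above the separated molecules, in electronic energy at ωB97X-D/6-311+G(d,p)//B3LYP-D3(BJ)/def2-SVP in the gas phase. The last one brings a barrier that comes to 11.4 kcal/mol above the separated molecules, in electronic energy at ωB97X-D/def2-TZVP//B3LYP-D3(BJ)/def2-SVP in the gas phase.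

And the reaction energies, taken in the same order? The geometry's own level has a reaction energy of -67.1 kcal/mol between the separate, relaxed molecules of the two sides, in electronic energy at B3LYP-D3(BJ)/def2-SVP in the gas phase. The change of basis set brings a reaction energy of -67.0 kcal/mol between the separate, relaxed molecules of the two sides, in electronic energy at B3LYP-D3(BJ)/6-31G(d)//B3LYP-D3(BJ)/def2-SVP in the gas phase. The second functional brings a reaction energy of -70.9 kcal/mol between the separate, relaxed molecules of the two sides, in electronic energy at M06-2X/6-31G(d)//B3LYP-D3(BJ)/def2-SVP in the gas phase. The remaining three single points begin with a reaction energy of -74.0 kcal/mol between the separate, relaxed molecules of the two sides, in electronic energy at ωB97X-D/def2-SVP//B3LYP-D3(BJ)/def2-SVP in the gas phase. Next in that series stands a reaction energy of -66.2 kcal/mol between the separate, relaxed molecules of the two sides, in electronic energy at ωB97X-D/6-311+G(d,p)//B3LYP-D3(BJ)/def2-SVP in the gas phase. The series closes with a reaction energy of -65.0 kcal/mol between the separate, relaxed molecules of the two sides, in electronic energy at ωB97X-D/def2-TZVP//B3LYP-D3(BJ)/def2-SVP in the gas phase.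

How far does each barrier lie from that of the geometry's own level? For the change of basis set, going from B3LYP-D3(BJ)/def2-SVP to B3LYP-D3(BJ)/6-31G(d)//B3LYP-D3(BJ)/def2-SVP, in electronic energy in the gas phase, moves the barrier, counted from the separated molecules, by 0.5 kcal/mol: the two values count as about the same. For the second functional, going from B3LYP-D3(BJ)/def2-SVP to M06-2X/6-31G(d)//B3LYP-D3(BJ)/def2-SVP, in electronic energy in the gas phase, raises the barrier, counted from the separated molecules, by 2.6 kcal/mol. The series of three opens on the geometry's own basis set, where going from B3LYP-D3(BJ)/def2-SVP to ωB97X-D/def2-SVP//B3LYP-D3(BJ)/def2-SVP, in electronic energy in the gas phase, raises the barrier, counted from the separated molecules, by 3.0 kcal/mol. At its next member, going from B3LYP-D3(BJ)/def2-SVP to ωB97X-D/6-311+G(d,p)//B3LYP-D3(BJ)/def2-SVP, in electronic energy in the gas phase, raises the barrier, counted from the separated molecules, by 5.4 kcal/mol. At its final member, going from B3LYP-D3(BJ)/def2-SVP to ωB97X-D/def2-TZVP//B3LYP-D3(BJ)/def2-SVP, in electronic energy in the gas phase, raises the barrier, counted from the separated molecules, by 7.4 kcal/mol.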